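`CCCCC[S@@H+:2][Si-:5](C)C`

Start with what you can read off the drawing, and take the two reacting atoms one at a time. The sulfur, S2, carries a straight chain of five carbons, a hydrogen, H2, and the silicon, Si5. It also bears a formal positive charge. Si5 is bonded to it and carries two methyl groups, with a formal negative charge on the silicon itself. The two charges cancel, so the molecule as a whole is neutral. There is no ring anywhere in it. Here is the step, written with labels on the reacting atoms: `CCCCC[S@@H+:2][Si-:5](C)C>>CCCCC[S:2][SiH:5](C)C`. As drawn, from left to right, this step is a shift of a hydrogen from sulfur to silicon in the Lewis adduct of a silylene with a single thiol molecule, the second half of the insertion into the S-H bond, computed in the gas phase.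

Now compare the two sides for yourself. On the right, the former H2 stands on Si5, and both formal charges are gone. Si5-H2 forms and S2-H2 breaks. Count the neighbours of each atom: S2 has three on the left and two on the right, and Si5 has three on the left and four on the right. The chain stays on S2, the two methyl groups stay on Si5, and S2 and Si5 are joined to each other on both sides. One hydrogen changes its place, and that is all the drawing asks of you.

Next comes the path, which you walk from the reactant end to the product end. What follows is electronic energy at B3LYP-D3(BJ)/def2-SVP in the gas phase, with each barrier counted from the minimum at the reactant end of the path, wherever nothing else is named. The bond orders are of Wiberg's kind, in the IAO basis. Look at Si5-H2 and S2-H2, the two bonds to H2. 22% into the stretch of the path in which the bonds change, the electronic energy at B3LYP-D3(BJ)/def2-SVP in the gas phase stands at 7.4 kcal/mol above the minimum at the reactant end of the path; Si5-H2 is 2.11 Å long (bond order 0.14), S2-H2 is 1.39 Å long (0.83).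

Stay with H2 and its two bonds. Where does the transition state lie? The transition state is reached at 59% of the stretch of the path in which the bonds change. How high is it? The calculation finds a 9.5 kcal/mol barrier in electronic energy above the minimum at the reactant end of the path at B3LYP-D3(BJ)/def2-SVP in the gas phase. Beside it stands a 12.7 kcal/mol barrier in electronic energy above the minimum at the reactant end of the path at ωB97M-V/def2-TZVP//B3LYP-D3(BJ)/def2-SVP in the gas phase. How far have the two bonds come there? Early or late is judged here by the bond orders: on average the two forming and breaking bonds have come 54% of their way at the transition state (early under 40%, late over 60%), which makes it central; the place on the way, in per cent of the stretch, is a second measure.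

Now look again at Si5-H2 and S2-H2. 92% into the stretch of the path in which the bonds change, the electronic energy at B3LYP-D3(BJ)/def2-SVP in the gas phase stands at 3.4 kcal/mol above the minimum at the reactant end of the path; Si5-H2 is 1.52 Å long (bond order 0.82), S2-H2 is 1.98 Å long (0.14). From the point at 92% of that stretch the energy has 55.7 kcal/mol yet to fall to the minimum at the product end of the path. The step has a reaction energy that comes to -52.3 kcal/mol in electronic energy between the minima at the two ends of the path at B3LYP-D3(BJ)/def2-SVP in the gas phase.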